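In `COC(OC)[C@H:9]([CH2:4][CH:5]=[CH2:1])[CH:3]=[CH2:6]` the carbon C9 carries three groups: a dimethyl acetal carbon, the vinyl group made of C3 and C6, and the allyl chain that runs from C4 through C5 to C1. The six labelled carbons make up a hexadiene with two terminal double bonds. On the way to `COC(OC)/[CH:9]=[CH:3]\[CH2:6][CH2:1][CH:5]=[CH2:4]` the bond C4-C9 breaks and the bond C1-C6 forms. C9-C3 rises to a double bond and C5-C4 rises to a double bond. C1-C5 drops to a single bond and C3-C6 drops to a single bond. At the transition state the reacting atoms form a ring of six atoms in a chair shape.

The forecaster reasoned that the acetal group would perturb the two allyl fragments only weakly. It reasoned that the cis double bond of the product should come from a pseudo-axial acetal group, and that this placement would put the barrier slightly above that of an unsubstituted chair. For the reaction energy the forecaster argued that trading a terminal alkene for an internal one should release energy, and that the cis geometry would give back part of this gain.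

To put numbers on the step a convention is needed: energies are given in electronic energy at ωB97M-V/def2-TZVP//B3LYP-D3(BJ)/def2-SVP in the gas phase, unless something else is named, and a barrier is counted from the reactant at its lowest located minimum. The saddle point then stands at a barrier in electronic energy above the reactant at its lowest located minimum at ωB97M-V/def2-TZVP//B3LYP-D3(BJ)/def2-SVP in the gas phase that comes to 37.1 kcal/mol. On the height of the climb, the blind forecast of 34.0 kcal/mol for the barrier in electronic energy above the reactant at its lowest located minimum at ωB97M-V/def2-TZVP//B3LYP-D3(BJ)/def2-SVP in the gas phase was 3.1 kcal/mol too low. The blind forecast of -2.5 kcal/mol for the reaction energy in electronic energy between the separate, relaxed molecules of the two sides at ωB97M-V/def2-TZVP//B3LYP-D3(BJ)/def2-SVP in the gas phase was 2.0 kcal/mol too low, which counts as a hit.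

The same saddle point can be quoted in other kinds of energy. With vibrations in their ground state, going from electronic energy to electronic energy with zero-point energy at B3LYP-D3(BJ)/def2-SVP in the gas phase moves the barrier, counted from the reactant at its lowest located minimum, by 0.8 kcal/mol, which counts as about the same. The enthalpy of activation is the difference in heat content between transition state and reactant, thermal terms included. For this step, going from electronic energy to enthalpy at B3LYP-D3(BJ)/def2-SVP in the gas phase lowers the barrier, counted from the reactant at its lowest located minimum, by 1.5 kcal/mol. Next in line, going from electronic energy to free energy (harmonic, 1 atm) at B3LYP-D3(BJ)/def2-SVP in the gas phase moves the barrier, counted from the reactant at its lowest located minimum, by 0.5 kcal/mol, which counts as about the same. When the low modes are treated after Grimme, going from electronic energy to free energy (low modes after Grimme, 1 atm) at B3LYP-D3(BJ)/def2-SVP in the gas phase moves the barrier, counted from the reactant at its lowest located minimum, by 0.0 kcal/mol, which counts as about the same. Changing the standard state leaves a barrier in free energy (harmonic, 1 M) above the reactant at its lowest located minimum at ωB97M-V/def2-TZVP//B3LYP-D3(BJ)/def2-SVP in the gas phase that comes to 37.6 kcal/mol.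

The starting point of the count remains. Counted along the path itself, the calculation finds a barrier in electronic energy above the minimum at the reactant end of the path at ωB97M-V/def2-TZVP//B3LYP-D3(BJ)/def2-SVP in the gas phase that comes to 37.1 kcal/mol.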